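`CO[C:6]1=[CH:4]C[CH:8]=[CH:5]1.N#C[C:2]#[CH:7]`

Start with the bonds. Two new bonds have to be made, C4-C2 and C8-C7, and that is what joins the two molecules `CO[C:6]1=[CH:4]C[CH:8]=[CH:5]1` and `N#C[C:2]#[CH:7]` into `CO[C:6]1=[CH:5][C@H:8]2C[C@@H:4]1[C:2](C#N)=[CH:7]2`. What else has to change? Read it off the drawings. In the ring of the methoxy compound, C4-C6 drops to a single bond and C5-C8 drops to a single bond, while C6-C5 between them rises to a double bond. In the partner that bears the cyano group, the triple bond C2-C7 is drawn as a double bond in the product. Which atoms carry the substituents? The methoxy group stands on C6, next to C4, and the cyano group stands on C2, the atom that bonds to C4.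

Now picture the saddle point. The reacting atoms C4, C6, C5, C8, C7 and C2 form a ring of six atoms there. You have one set of structures for what comes next: the saddle point and the minima on both sides were optimised at B3LYP-D3(BJ)/def2-SVP, and every other level is a single point on those structures.

So here are the questions for you. How high is the barrier at the level of the geometries? What do the other two levels give for the same saddle point? And by how much does each differ from the starting value?

A convention comes before any energy: the level is B3LYP-D3(BJ)/def2-SVP in the gas phase and the energies are given in electronic energy, unless something else is named; a barrier is counted from the separated molecules.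

How high, then, at the three levels? In the calculation, with the saddle point and the minima on both sides kept as optimised at B3LYP-D3(BJ)/def2-SVP, the barrier in electronic energy above the separated molecules in the gas phase comes to 10.0 kcal/mol at B3LYP-D3(BJ)/def2-SVP, 14.3 kcal/mol at ωB97X-D/def2-SVP and 17.3 kcal/mol at ωB97X-D/def2-TZVP.

You also want to know where the product lies. At the geometry's own level the calculation finds a reaction energy of -39.6 kcal/mol in electronic energy between the separate, relaxed molecules of the two sides at B3LYP-D3(BJ)/def2-SVP in the gas phase. The second level has a reaction energy of -45.8 kcal/mol in electronic energy between the separate, relaxed molecules of the two sides at ωB97X-D/def2-SVP//B3LYP-D3(BJ)/def2-SVP in the gas phase. The third has a reaction energy of -39.8 kcal/mol in electronic energy between the separate, relaxed molecules of the two sides at ωB97X-D/def2-TZVP//B3LYP-D3(BJ)/def2-SVP in the gas phase.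

Now the shifts of the barrier, in the same order of levels. For the second level, going from B3LYP-D3(BJ)/def2-SVP to ωB97X-D/def2-SVP//B3LYP-D3(BJ)/def2-SVP, in electronic energy in the gas phase, raises the barrier, counted from the separated molecules, by 4.3 kcal/mol. For the third level, going from B3LYP-D3(BJ)/def2-SVP to ωB97X-D/def2-TZVP//B3LYP-D3(BJ)/def2-SVP, in electronic energy in the gas phase, raises the barrier, counted from the separated molecules, by 7.2 kcal/mol.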